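`O=[c:2]1[o:9][c:5](-c2cccc(C3CCC3)c2)[n:6][s:4]1`

The bonds to find in this drawing are C5-O9 and S4-C2: `O=[c:2]1[o:9][c:5](-c2cccc(C3CCC3)c2)[n:6][s:4]1>>O=[C:2]=[O:9].c1cc(C2CCC2)cc([C:5]#[N+:6][S-:4])c1`. As drawn, from left to right, this step is a loss of carbon dioxide from a 1,3,4-oxathiazol-2-one to a nitrile sulfide.

On the left stands one molecule, built on a five-membered ring of C2, O9, C5, N6 and S4. C2 is the carbonyl carbon, with an exocyclic oxygen on it and O9 and S4 as its ring partners. C5 lies between O9 and N6 and carries the aryl group, a benzene ring with a cyclobutyl group meta to C5. None of the five ring atoms bears a hydrogen. Nothing sits on N6 or S4 beyond their ring partners.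

On the right stand two separate molecules. One is carbon dioxide, in which C2 has O9 on one side and the former exocyclic oxygen on the other, each doubly bonded. The other is the nitrile sulfide, an open chain of C5, N6 and S4 with the aryl group on C5. It has a triple bond between C5 and N6, a formal positive charge on N6 and a formal negative charge on the terminal S4.

C5-O9 breaks and S4-C2 breaks. Both are ring bonds, and the ring atoms end up divided between the two products: C2 and O9 in one, C5, N6 and S4 in the other. No pair of atoms is bonded on the right that was unbonded on the left. C2-O9 rises to a double bond.

A reaction energy is the difference between the separate, relaxed molecules of the two sides; the two levels differ in how the energy is computed, not in the structures: the geometries are those of B3LYP-D3(BJ)/def2-SVP; electronic energies in the gas phase are used throughout. From M06-2X/def2-TZVP to ωB97M-V/def2-TZVP this step's reaction energy goes from 17.1 kcal/mol to 21.8 kcal/mol: a shift of +4.7 kcal/mol. Within the class, over 261 counted steps, shifts run from +4.4 kcal/mol to +5.0 kcal/mol in eight cases of ten, with a median of +4.7 kcal/mol; this step, one of those counted, lies inside that span. Given a further step of the class, add 4.7 kcal/mol to its reaction energy at M06-2X/def2-TZVP to estimate the one at ωB97M-V/def2-TZVP; 0.3 kcal/mol is the margin (how far that span reaches from its median); that margin is on the change of level alone. On this step 17.1 kcal/mol plus 4.7 kcal/mol gives 21.8 kcal/mol, which is the value computed at ωB97M-V/def2-TZVP to the tenth.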